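The bonds at stake are named by the labels of `C[S@:4](=O)[O:2][CH2:1][C:6]([N+](=O)[O-])=[CH2:5]>>C[S@@:4](=O)([CH2:5][C:6]([N+](=O)[O-])=[CH2:1])=[O:2]`: C5-S4 forms and C1-O2 breaks. As drawn, from left to right, this step is a [2,3] rearrangement of an allyl sulfinate to an allyl sulfone. On the left stands the allyl sulfinate. Its sulfur S4 carries a methyl group and a doubly bonded oxygen atom, and it is joined by a single bond to O2. O2 in turn is joined to C1, a methylene carbon attached to C6. C6 bears a nitro group, drawn with a positively charged nitrogen and a negatively charged oxygen, and it is doubly bonded to C5, the methylene end of the allyl unit. On the right stands the allyl sulfone. Its sulfur S4 has four partners: the methyl carbon, two doubly bonded oxygen atoms, one of them O2, and C5. C5 is a methylene carbon between S4 and C6. On the product side C5-C6 drops to a single bond, C6-C1 rises to a double bond and O2-S4 rises to a double bond. C1 is the methylene end there, and it holds no bond to oxygen. Reaction energies are differences between the reactant and the product, each at its lowest located minimum; electronic energies in the gas phase are used throughout; the two levels differ in how the energy is computed, not in the structures: the geometries are those of B3LYP-D3(BJ)/def2-SVP. This step's reaction energy reads 2.4 kcal/mol at B3LYP-D3(BJ)/def2-SVP and -12.1 kcal/mol at B3LYP-D3(BJ)/def2-TZVP; the shift is -14.5 kcal/mol; so the reaction energy changes sign with the level. Over 97 counted steps of this class, shifts run from -15.4 kcal/mol to -13.2 kcal/mol in eight cases of ten, with a median of -14.5 kcal/mol; among those counted, this step lies inside that span. Given a further step of the class, the reaction energy at B3LYP-D3(BJ)/def2-TZVP is estimated as the one at B3LYP-D3(BJ)/def2-SVP less 14.5 kcal/mol, allowing 1.3 kcal/mol, that span's farthest reach from its median; what the margin covers is the shift's spread among the counted steps, not the error of either level. Worked on this step, 2.4 kcal/mol less 14.5 kcal/mol makes -12.1 kcal/mol: the value at B3LYP-D3(BJ)/def2-TZVP, to the tenth.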